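The question is how the two orientations in which `C=[N+](C)[N-]C(=O)OC` can add to `CC#CCC` compare in their transition states and their barriers.

Start with the groups on or next to the reacting atoms. In `COC(=O)[N-:9][N+:1](C)=[CH2:3]` the three reacting atoms form a chain: C3, N1 and N9. C3 is a methylene end, joined by a double bond to N1. N1 carries a methyl group and a formal positive charge. N9, bonded to N1, carries a formal negative charge and the ester group. In `CC[C:8]#[C:2]C` the triple bond joins C8 and C2. C8 bears an ethyl group and C2 bears a methyl group.

Each end of the chain must find one alkyne carbon, and this gives a fork. Path 2, `COC(=O)[N-:9][N+:1](C)=[CH2:3].CC[C:8]#[C:2]C>>CC[C:8]1=[C:2](C)[N:9](C(=O)OC)[N:1](C)[CH2:3]1`, joins C3 to the ethyl-bearing C8 and N9 to the methyl-bearing C2: C3-C8 forms and N9-C2 forms. Path 1, `COC(=O)[N-:9][N+:1](C)=[CH2:3].CC[C:8]#[C:2]C>>CC[C:8]1=[C:2](C)[CH2:3][N:1](C)[N:9]1C(=O)OC`, pairs them the other way round: C3-C2 forms and N9-C8 forms. There the methyl-bearing carbon stands next to the methylene carbon, and the ethyl-bearing carbon is bonded to the nitrogen that holds the ester group. On either path, as drawn, C3-N1 drops to a single bond, and the triple bond between C8 and C2 becomes a double bond. Both products, `CCC1=C(C)N(C(=O)OC)N(C)C1` and `CCC1=C(C)CN(C)N1C(=O)OC`, hold a five-membered ring with its two nitrogens adjacent. The ester group stays on the one nitrogen and the methyl group on the other in both of them.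

The forecaster reasoned that both alkyne carbons were alkyl-substituted and that neither bore a polarizing group. It expected only a very weak electronic preference for either orientation. A methyl group and an ethyl group in this position should differ too little to give a meaningful choice between the paths. The forecaster judged that the two barriers would be essentially the same.

Barriers are counted from the separated molecules; unless something else is named they are given in electronic energy, in the gas phase, at ωB97M-V/def2-TZVP//B3LYP-D3(BJ)/def2-SVP. On the two barriers, the blind forecast that the two barriers would come out about the same holds: the barrier in electronic energy above the separated molecules at ωB97M-V/def2-TZVP//B3LYP-D3(BJ)/def2-SVP in the gas phase on path 2, 8.4 kcal/mol, and that on path 1, 8.8 kcal/mol, are about the same. As a gap between the paths, the barrier in electronic energy above the separated molecules at ωB97M-V/def2-TZVP//B3LYP-D3(BJ)/def2-SVP in the gas phase of path 1 and that of path 2 lie 0.4 kcal/mol apart, which counts as about the same. Path 2 and path 1 lie too close to name a winner.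

Turn now to the transition states, where C3, N9 and the two alkyne carbons are the atoms to watch. By bond order is meant the Wiberg bond order in the IAO basis, by charge the IAO charge, at B3LYP-D3(BJ)/def2-SVP. The transition state is early in both paths. The two paths are about the same in the mean share of their change in bond order that the two forming bonds have made, the charge on C3, the charge on N9 and the synchronicity, all at the transition state.

What differs between the paths is the pairing of the alkyne carbons. C8 is the partner of C3 on path 2, and C2 is the partner of N9 there. On path 1 the roles are exchanged: C2 is the partner of C3, and C8 is the partner of N9. Path 2 shows C8 with a charge of -0.11 e at the transition state of path 2 and C2 with a charge of 0.01 e. Path 1 shows C2 with a charge of -0.11 e at the transition state of path 1 and C8 with a charge of 0.01 e.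

Now the two products. The reaction energy in electronic energy between the separate, relaxed molecules of the two sides at ωB97M-V/def2-TZVP//B3LYP-D3(BJ)/def2-SVP in the gas phase on path 2, -64.8 kcal/mol, and that on path 1, -65.6 kcal/mol, are about the same.

Back to the barriers, the barrier in electronic energy above the separated molecules at B3LYP-D3(BJ)/def2-SVP in the gas phase on path 2, 3.2 kcal/mol, and that on path 1, 3.6 kcal/mol, are about the same.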